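Chlorine sits on two of the reacting atoms in `Cl[C:7]#[N+:9][O-:1].O=C1C=CC(=O)[CH:8]=[C:2]1Cl>>O=C1C=CC(=O)[C@@H:8]2[C:7](Cl)=[N:9][O:1][C@:2]12Cl`: on C7, the carbon of the nitrile oxide, and on C2, a ring carbon of the quinone.

As drawn, from left to right, this step is a 1,3-dipolar cycloaddition of a nitrile oxide to an alkene.

What is each molecule? In `[O-:1][N+:9]#[C:7]Cl`, C7 is triple-bonded to N9 and N9 is bonded to O1, with a formal positive charge on N9 and a formal negative charge on O1. Chlorine is its one substituent. `O=C1C=CC(=O)C(Cl)=C1` is a quinone: a six-membered carbon ring with two carbonyl groups opposite each other and two carbon-carbon double bonds.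

Which double bond reacts? It is the one between C8 and C2, the double bond that carries the chlorine. C2 bears chlorine and is bonded to one carbonyl carbon. C8 bears hydrogen and is bonded to the other carbonyl carbon. The other ring double bond, between two hydrogen-bearing carbons, is drawn unchanged in the product.

Which atoms meet? Two bonds form. C7-C8 is a new bond from the carbon of the nitrile oxide to the hydrogen-bearing ring carbon. O1-C2 is a new bond from the oxygen of the nitrile oxide to the chlorine-bearing ring carbon.

What becomes of the bonds already there? C8-C2 drops to a single bond. C7-N9, a triple bond in the nitrile oxide, stands as a double bond in the product, and N9 and O1 carry no formal charge there.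

What is new in the product? A five-membered ring of C7, N9, O1, C2 and C8 is fused to the six-membered ring along C8-C2. C2 now bears chlorine and O1, and C8 bears hydrogen and C7.

Geometries from B3LYP-D3(BJ)/def2-SVP; on them electronic energies in the gas phase, barriers from the complex of the two partners. From the separated molecules this step's barrier at B3LYP-D3(BJ)/def2-SVP reads 1.6 kcal/mol; they first bind to a complex 8.0 kcal/mol below them, and from that complex the barriers here are counted. Keep basis-set superposition in mind: with a double-zeta basis, partners that sit close use each other's basis functions, so the complex and the saddle point both come out a few kcal/mol too low relative to the separated molecules.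

At B3LYP-D3(BJ)/def2-SVP this step's barrier is 9.6 kcal/mol, at ωB97M-V/def2-TZVP 12.8 kcal/mol: a move by +3.2 kcal/mol. Among the 1,474 steps of its class computed alike the median move is +2.7 kcal/mol; between +1.7 kcal/mol and +3.5 kcal/mol lie eight of ten: this step lies inside that span. The barrier at B3LYP-D3(BJ)/def2-SVP with the class's median added came within 1.0 kcal/mol of the barrier at ωB97M-V/def2-TZVP in eight of ten or more of these steps: allow for as much on a next step of the class. For this step the sum is 12.3 kcal/mol and the barrier at ωB97M-V/def2-TZVP 12.8 kcal/mol: 0.5 kcal/mol apart, within the allowance; with nothing added the two barriers lie 3.2 kcal/mol apart; this step is one of the 1,474 steps counted.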